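Which bonds have to be made and broken, atom label by atom label, in this reaction? `CS[C:8](=[S:2])[O:9][C@H:1](CCOC(C)=O)[CH3:6]>>CS[C:8]([SH:2])=[O:9].CC(=O)OCC[CH:1]=[CH2:6]`

The step drawn here, read from left to right, is a Chugaev elimination.

The bond to be made is H6-S2, and the two to be broken are H6-C6 and C1-O9. Three other bonds change order in the same step: C6-C1 rises to a double bond, O9-C8 rises to a double bond, and C8-S2 drops to a single bond.

What does the one reactant carry at these atoms? C8 is a thiocarbonyl carbon: it holds S2 by a double bond, O9 by a single bond, and a sulfur atom that bears a methyl group. O9 links C8 to C1. As drawn, C1 is a stereocentre, and it carries one hydrogen, the methyl carbon C6, and a two-carbon chain that ends in an acetate ester. H6 is one of the three hydrogens on C6.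

Which atoms take part, and which stand by? S2, C8, O9, C1, C6 and H6 are the reacting atoms, and at the saddle point they form a ring of six atoms. The methyl-bearing sulfur on C8 and the acetate chain on C1 sit on reacting atoms, yet none of their own bonds changes.

What comes out? Two molecules leave the step. In one, C8 now bears the carbonyl oxygen O9 and a thiol sulfur, S2, that carries H6. In the other, a new double bond joins C1 and C6 at the end of the chain: C6 is a terminal methylene, and C1 has lost its stereocentre.

Counted from the reactant at its lowest located minimum: electronic energies, gas phase, geometries from B3LYP-D3(BJ)/def2-SVP throughout.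

This step's barrier reads 45.2 kcal/mol at M06-2X/def2-TZVP and 43.2 kcal/mol at ωB97M-V/def2-TZVP, a move by -2.0 kcal/mol.

The 94 steps of its class computed alike show -1.6 kcal/mol in the median for that change, eight of ten between -2.0 kcal/mol and -1.1 kcal/mol: this step lies at the lower edge of that span.

The barrier at M06-2X/def2-TZVP with the class's median added came within 0.5 kcal/mol of the barrier at ωB97M-V/def2-TZVP in eight of ten or more of these steps: allow for as much on a next step of the class.

On this step itself 45.2 kcal/mol with the median added gives 43.6 kcal/mol, 0.4 kcal/mol from the 43.2 kcal/mol at ωB97M-V/def2-TZVP: within that allowance; taken as it is, the barrier at M06-2X/def2-TZVP misses that at ωB97M-V/def2-TZVP by 2.0 kcal/mol; this step is itself among the 94 steps counted.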